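Note to self: start from the drawing. In `[CH2-:1][S@@+:3](c1ccncc1)[C:4](C)(C)[CH3:7]`, S3 bears a formal positive charge and three carbon groups. C1 is a methylene carbon with a formal negative charge, bonded directly to S3. The pyridine ring is attached through the carbon opposite its ring nitrogen. C4 is the quaternary carbon of a tert-butyl group, carrying C7 and two other methyl groups. H7 is one of the three hydrogens on C7. With labels on the reacting atoms, the step is `C[C:4](C)([S@+:3](c1ccncc1)[CH2-:1])[CH3:7]>>c1cc([S:3][CH3:1])ccn1.C[C:4](C)=[CH2:7]`. As drawn, from left to right, this step is an alpha',beta elimination of a free sulfonium ylide over five centres, the ylide carbon taking the beta hydrogen, giving an alkene and a sulfide. The chain of reacting atoms runs C1, S3, C4, C7, H7. H7-C7 breaks and H7-C1 forms, which hands H7 over to the carbon bearing the negative charge. C4-S3 breaks as well, and C7-C4 rises to a double bond. New on the product side: C1 is now a neutral methyl carbon on a neutral S3 in `CSc1ccncc1`, and C7 is now the methylene end of `C=C(C)C`. Geometries from B3LYP-D3(BJ)/def2-SVP; on them electronic energies in the gas phase, barriers from the reactant at its lowest located minimum. 18.4 kcal/mol at M06-2X/def2-TZVP, 19.6 kcal/mol at ωB97M-V/def2-TZVP: this step's barrier moves by +1.2 kcal/mol between the two. The moves of 62 steps computed alike in its class have the median +1.0 kcal/mol; eight of ten are found in the span from +0.7 kcal/mol to +1.2 kcal/mol: this step lies at the upper edge of that span. Take what M06-2X/def2-TZVP gives for the barrier of a next step computed alike, add the class's median, and the result estimates the ωB97M-V/def2-TZVP barrier within an allowance of 0.3 kcal/mol: of the steps counted, eight of ten or more bear that out. The bare distance between this step's two barriers is 1.2 kcal/mol; once the median is added the distance is 0.2 kcal/mol (the sum: 19.4 kcal/mol): within the allowance. This step is itself among the 62 steps counted.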